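Notes on this step, for later. The forecaster could see the structures, which bonds change, the level of theory and the medium. It could see no calculated number: no energy, no length, no bond order. Its starting point, and mine when I reread this, is the reaction as drawn: `[CH2:3]=[CH:8][CH:6]=[CH2:4].c1coc(C[CH:1]=[O:9])c1>>c1coc(C[C@H:1]2[CH2:3][CH:8]=[CH:6][CH2:4][O:9]2)c1`.

As drawn, from left to right, this step is a hetero-Diels-Alder reaction of a diene with a heterodienophile. Partner A is `[CH2:3]=[CH:8][CH:6]=[CH2:4]`, which bears C3, C4, C6 and C8, and partner B is `[O:9]=[CH:1]Cc1ccco1`, which bears C1 and O9.

Reading the drawing: C3 and C4 are the two ends of the four-carbon chain, with C8 and C6 inside it. C3 is double-bonded to C8, C4 is double-bonded to C6, and C8 and C6 are joined by a single bond. C1 is the aldehyde carbon, double-bonded to O9, and a methylene links it to a furan ring. On the product side C3-C1 forms and C4-O9 forms, and these two new bonds close a six-membered ring that holds O9. C8-C6 rises to a double bond. C3-C8 drops to a single bond, C6-C4 drops to a single bond and C1-O9 drops to a single bond. The furan ring is drawn the same on both sides.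

The forecaster reasoned that an unactivated aldehyde would be a sluggish partner for a plain diene, and it expected the barrier to show that. The forecaster thought the two forming bonds would differ clearly in length. The forecaster argued that C3-C1 would be the stronger of the new bonds and would involve the electrophilic carbonyl carbon, so it expected that contact to be advanced. The forecaster mistook the oxygen for the less nucleophilic end, though oxygen is the more nucleophilic end of a carbonyl group, and it thought the diene terminus should be a soft one. The forecaster judged oxygen to be a poor partner in steps of this kind, and it expected C4-O9 to lag as the distant contact. The forecaster concluded that one advanced contact and one distant contact would balance in a central transition state.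

Now the calculation. The path has a single stage. This is the exo saddle point, with the reacting atoms in a ring of six. It carries a single imaginary frequency of 543i cm-1. Of the stretching of the two forming bonds in the imaginary mode, C3-C1 makes up 62%.

Start with the contact between the two carbons. The optimised structure has C3-C1 at 2.05 Å at the transition state, and the forecast of 2.05 Å for C3-C1 came out exactly right, which counts as a hit. The oxygen side of the ring has C4-O9 at 2.05 Å. The forecast of 2.50 Å for C4-O9 came out 0.45 Å too long. On the product side the same two bonds stand as C3-C1 at 1.53 Å at the product end of the path and C4-O9 at 1.41 Å.

Bond orders are Wiberg bond orders in the IAO basis and charges are IAO charges, at B3LYP-D3(BJ)/def2-SVP. How far have the bonds come by the saddle point? The two new ones show C3-C1 with a bond order of 0.47 at the transition state and C4-O9 with a bond order of 0.35. The chain of partner A shows C8-C6 with a bond order of 1.41, C3-C8 with a bond order of 1.42 and C6-C4 with a bond order of 1.48. The carbonyl bond of partner B shows C1-O9 with a bond order of 1.45. C3-C1 has made 47% of its change in bond order, and C4-O9 has made 36% of its change in bond order. On average the two forming bonds stand at 41% of their change in bond order. The blind forecast that the transition state would be central holds: the transition state is central.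

Next the electrons. Partner A has given up 0.21 e of charge at the transition state, and partner B has taken up 0.21 e of charge at the transition state. Atom by atom, the carbonyl carbon shows a charge of 0.28 e on C1 at the reactant end of the path and a charge of 0.17 e on C1 at the transition state. The carbonyl oxygen shows a charge of -0.37 e on O9 at the reactant end of the path and a charge of -0.45 e on O9 at the transition state. The chain end facing it shows a charge of -0.26 e on C4 at the reactant end of the path and a charge of -0.12 e on C4 at the transition state. On the orbital side, the gap from the HOMO of partner A to the LUMO of partner B at B3LYP-D3(BJ)/def2-SVP, 5.6 eV, is larger than the gap from the HOMO of partner B to the LUMO of partner A at B3LYP-D3(BJ)/def2-SVP, 5.2 eV.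

What remains is the energy of the step. Unless something else is named, an energy here is an electronic energy at ωB97M-V/def2-TZVP on geometries from B3LYP-D3(BJ)/def2-SVP in the gas phase and a barrier is counted from the separated molecules. The climb splits into what each partner pays to reach its transition-state shape and what the two get back from interacting. The 26.1 kcal/mol of electronic energy to distort partner A, the 15.5 kcal/mol of electronic energy to distort partner B and the electronic interaction energy of -22.2 kcal/mol between them add up to the barrier of 19.4 kcal/mol in electronic energy above the separated molecules at B3LYP-D3(BJ)/def2-SVP in the gas phase. The electronic distortion energy of partner B at B3LYP-D3(BJ)/def2-SVP in the gas phase, 15.5 kcal/mol, is smaller than that of partner A, 26.1 kcal/mol. Over the whole step, the calculation gives a reaction energy of -29.4 kcal/mol in electronic energy between the separate, relaxed molecules of the two sides at ωB97M-V/def2-TZVP//B3LYP-D3(BJ)/def2-SVP in the gas phase. The climb itself comes out as a barrier of 24.7 kcal/mol in electronic energy above the separated molecules at ωB97M-V/def2-TZVP//B3LYP-D3(BJ)/def2-SVP in the gas phase. The blind forecast of 25.0 kcal/mol for the barrier in electronic energy above the separated molecules at ωB97M-V/def2-TZVP//B3LYP-D3(BJ)/def2-SVP in the gas phase came out 0.3 kcal/mol too high, which counts as a hit.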